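Groups at the reacting atoms, straight off the drawing: `C[C@@H:3](c1ccoc1)[OH:4].C1CC[C:1](=[O:7])C1>>C[C:3](c1ccoc1)=[O:4].C1CC[CH:1]([OH:7])C1`.

The step drawn here, read from left to right, is an uncatalysed transfer of two hydrogens from an alcohol to a carbonyl group.

Left-hand partner, the alcohol `C[C@@H:3](c1ccoc1)[OH:4]`: C3 is a stereocentre carrying four different things, namely a methyl group, a furan ring, the hydroxyl oxygen O4 and H3. The furan is a five-membered ring of four carbons and one oxygen, and the ring carbon attached to C3 has no bond to the ring oxygen. H4 is the hydroxyl hydrogen on O4. Other partner, the ketone `C1CC[C:1](=[O:7])C1`: C1 is the carbonyl carbon of a five-membered all-carbon ring, double-bonded to O7, with a ring methylene group on each side. C1 bears no hydrogen, and O7 bears nothing but C1.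

So the two hydrogens start on neighbouring atoms, C3 and O4, and end on neighbouring atoms, C1 and O7. Two bonds to hydrogen break and two form. H3 passes from carbon to carbon: H3-C3 breaks and H3-C1 forms. H4 passes from oxygen to oxygen: O4-H4 breaks and H4-O7 forms. Between the heavier atoms, C3-O4 rises to a double bond and C1-O7 drops to a single bond. No carbon-carbon bond is touched, and both rings stay as drawn.

New on the right: the ketone `C[C:3](=[O:4])c1ccoc1`, whose C3 is now a carbonyl carbon, and the alcohol `[OH:7][CH:1]1CCCC1`, whose C1 now bears the former H3 and a hydroxyl group.

The geometries come from B3LYP-D3(BJ)/def2-SVP; the barriers, electronic energies in the gas phase, count from the separated molecules. +9.3 kcal/mol: by so much this step's barrier moves from B3LYP-D3(BJ)/def2-SVP, 18.5 kcal/mol, to ωB97M-V/def2-TZVP, 27.8 kcal/mol. Over 38 steps of the class, computed alike, that change has a median of +9.0 kcal/mol; its middle eight tenths run from +8.6 kcal/mol to +10.0 kcal/mol: this step lies inside that span. A next step of this class computed alike: its barrier at B3LYP-D3(BJ)/def2-SVP plus the class's median, give or take 1.0 kcal/mol, is what to expect at ωB97M-V/def2-TZVP: it held in eight of ten or more of these steps. For this step too the sum came within the allowance: 27.5 kcal/mol, 0.3 kcal/mol from its barrier at ωB97M-V/def2-TZVP.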